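Which groups sit on the reacting atoms? In `C[N:1]1[C:3](=O)[CH2:6][C@H:5]1c1c(F)c(F)c(F)c(F)c1F>>C[N:1]=[C:3]=O.Fc1c(F)c(F)c([CH:5]=[CH2:6])c(F)c1F`, N1 carries a methyl group, C3 a carbonyl oxygen, C5 a hydrogen and a benzene ring with five fluorine atoms, and C6 two hydrogens. The ring carbon bonded to C5 has a fluorine-bearing carbon on either side.

As drawn, from left to right, this step is a [2+2] cycloreversion of a beta-lactam to an alkene and an isocyanate.

What stands on the left? One molecule, `C[N:1]1[C:3](=O)[CH2:6][C@H:5]1c1c(F)c(F)c(F)c(F)c1F`, whose lactam ring has four atoms. Going round that ring, N1 is bonded to C3, C3 to C6, C6 to C5, and C5 to N1. N1 and C3 form the amide link of the ring.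

What stands on the right? Two separate molecules. One is methyl isocyanate, `C[N:1]=[C:3]=O`, in which C3 is double-bonded to N1 and to the oxygen. The other is the alkene `[CH2:6]=[CH:5]c1c(F)c(F)c(F)c(F)c1F`, in which C5 carries the fluorinated ring and one hydrogen, and C6 is a methylene end.

Which bonds are gone? C6-C3 breaks, and C5-N1 breaks. These are opposite sides of the ring, and their loss leaves two fragments, one holding N1 and C3, the other holding C5 and C6.

Which bonds change on the product side? N1-C3 rises to a double bond, and C6-C5 rises to a double bond.

What becomes of the configuration drawn at C5? On the left, C5 is a stereocentre with four different partners. On the right, C5 has three partners, and the stereocentre is gone.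

The two levels differ in how the energy is computed, not in the structures: the geometries are those of B3LYP-D3(BJ)/def2-SVP; a reaction energy is the difference between the separate, relaxed molecules of the two sides; electronic energies in the gas phase are used throughout.

At B3LYP-D3(BJ)/def2-SVP this step's reaction energy is 16.7 kcal/mol; at B3LYP-D3(BJ)/def2-TZVP it is 9.7 kcal/mol; that is a shift of -7.0 kcal/mol.

Over 46 counted steps of this class, the same change of level shifts the reaction energy by -6.6 kcal/mol in the median, by -7.4 kcal/mol to -6.4 kcal/mol in eight of ten; this step is among those counted and lies inside that span.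

Given a further step of the class, its reaction energy at B3LYP-D3(BJ)/def2-SVP less 6.6 kcal/mol stands for the one at B3LYP-D3(BJ)/def2-TZVP, with a margin of 0.8 kcal/mol (how far that span reaches from its median); the margin is on the shift between the two levels alone, not on how accurate either level is.

On this step: 16.7 kcal/mol less 6.6 kcal/mol gives 10.1 kcal/mol; the value computed at B3LYP-D3(BJ)/def2-TZVP is 9.7 kcal/mol; the two values lie 0.4 kcal/mol apart, inside the margin.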